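Which bonds have to be made and broken in `C[C:6](C)=[S+:4][O-:8].C[C:7]#[C:9]c1ccccn1>>C[C:6]1(C)[S:4][O:8][C:9](c2ccccn2)=[C:7]1C`, and how high is the barrier of this step? As drawn, from left to right, this step is a 1,3-dipolar cycloaddition of a sulfine (a thiocarbonyl oxide) to an alkyne.

C6-C7 and O8-C9 have to be made: two bonds form, and no bond breaks outright. C6-S4 drops to a single bond, and C7-C9, a triple bond in the alkyne, becomes a double bond. The sulfine `C[C:6](C)=[S+:4][O-:8]` has a chain of three atoms at its reacting end: C6, S4 and O8. S4 stands in the middle, carries a formal positive charge, and is doubly bonded to C6 and singly bonded to O8. O8 carries the formal negative charge and has no other neighbour. C6 bears two methyl groups and no hydrogen. The alkyne `C[C:7]#[C:9]c1ccccn1` has two different ends. C7 bears a methyl group. C9 bears a pyridine ring, joined through the ring carbon next to the nitrogen. None of the bonds that change lies in that six-membered ring. The ends of the sulfine meet the ends of the alkyne in one orientation as drawn: C6 pairs with the methyl-bearing C7, and O8 pairs with the pyridine-bearing C9. The product `C[C:7]1=[C:9](c2ccccn2)[O:8][S:4][C:6]1(C)C` is neutral and holds a new five-membered ring of C6, S4, O8, C9 and C7, with the double bond between C7 and C9. C6 now bears its two methyl groups, S4 and C7; C9 bears O8 and the pyridine ring; S4 and O8 carry no formal charge.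

Electronic energies in the gas phase, barriers from the separated molecules; both levels on geometries from B3LYP-D3(BJ)/def2-SVP. Between M06-2X/def2-TZVP and ωB97M-V/def2-TZVP this step's barrier moves by -1.0 kcal/mol: from 26.2 kcal/mol to 25.2 kcal/mol. That move has a median of -0.5 kcal/mol in its class (511 steps computed alike) and runs from -1.1 kcal/mol to +0.2 kcal/mol in eight of ten: this step lies inside that span. The class's median move, -0.5 kcal/mol, is small: what counts on a next step of this class computed alike is the allowance: the barrier at M06-2X/def2-TZVP with the median added came within 0.7 kcal/mol of the barrier at ωB97M-V/def2-TZVP in eight of ten or more of these steps. Held against this step: the sum, 25.7 kcal/mol, lies 0.5 kcal/mol from the barrier at ωB97M-V/def2-TZVP, 25.2 kcal/mol: inside the allowance.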